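`[H]/N=[C:5](/C)[O:3][CH2:2]C`

Which bonds have to be made and broken among C5, O3, C2 and H2? You read them off the reaction: `[H]/N=[C:5](/C)[O:3][CH2:2]C>>C[CH:2]=[O:3].[H]/N=[CH:5]/C`. A carbon-hydrogen bond forms, a carbon-hydrogen bond breaks, a carbon-oxygen bond breaks and a carbon-oxygen single bond becomes a double bond: this step and the other members of its class, steps that start from one molecule, taken from two public data sets and computed anew, share this pattern of bonds. For the class it counts which bonds change and which of them share an atom, nothing else in the molecule; no member has more than 9 non-hydrogen atoms. You start from one neutral molecule, ethyl acetimidate. What does C5 carry? It carries a methyl group, a double bond to a nitrogen that bears one hydrogen, and a single bond to O3. O3 links C5 to C2, the methylene carbon of the ethyl group. C2 carries the methyl group of that ethyl group and two hydrogens, and H2 is the one to watch. Where does H2 go? It passes from C2 to C5: C5-H2 forms and C2-H2 breaks. What happens to O3? C5-O3 breaks, and C2-O3 rises to a double bond. At the saddle point C5, O3, C2 and H2 form a ring of four atoms. What do you get out? You get two molecules: acetaldehyde, in which C2 bears one hydrogen, a methyl group and a double bond to O3, and an imine, in which C5 now bears the former H2 in place of O3. On geometries from B3LYP-D3(BJ)/def2-SVP throughout: electronic energies in the gas phase, with barriers from the minimum at the reactant end of the path. -2.0 kcal/mol: by so much this step's barrier moves from M06-2X/def2-TZVP, 87.8 kcal/mol, to ωB97M-V/def2-TZVP, 85.8 kcal/mol. Of its class 64 steps are computed alike: for them that move has a median of -2.3 kcal/mol, and eight of ten lie between -2.9 kcal/mol and -1.5 kcal/mol: this step lies inside that span. What carries over to a next step computed alike is the barrier at M06-2X/def2-TZVP plus the class's median, with an allowance of 0.8 kcal/mol, as an estimate of the barrier at ωB97M-V/def2-TZVP: it held in eight of ten or more of these steps. Left as it stands, this step's 87.8 kcal/mol at M06-2X/def2-TZVP lies 2.0 kcal/mol from its barrier at ωB97M-V/def2-TZVP; once the median is added the distance is 0.3 kcal/mol (the sum: 85.5 kcal/mol): within the allowance. This step belongs to the 64 steps counted.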